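`C/[CH:1]=[C:6](\C(F)F)[O:8][B:9](C)C.C[CH:3]=[O:2]`

C1-C3 and B9-O2 have to form and O8-B9 has to break in the step as drawn: `C/[CH:1]=[C:6](\C(F)F)[O:8][B:9](C)C.C[CH:3]=[O:2]>>C[C@H:1]([C:6](C(F)F)=[O:8])[C@@H:3](C)[O:2][B:9](C)C`. As drawn, from left to right, this step is an aldol addition of a boron enolate to an aldehyde over a ring of six in which boron passes from the enolate's oxygen to the aldehyde's.

The left side holds two molecules. The enolate, `C/[CH:1]=[C:6](/[O:8][B:9](C)C)C(F)F`, has a double bond between C1 and C6. C1 carries a methyl group and a hydrogen. C6 carries a difluoromethyl group and O8, and B9, bonded to O8, bears two methyl groups. The aldehyde, `C[CH:3]=[O:2]`, has a double bond between C3 and O2, and C3 carries a methyl group and a hydrogen. The ring of six runs through B9, O8, C6, C1, C3 and O2, and the two fluorine atoms stand outside it, on the carbon attached to C6. The right side holds one molecule, `C[B:9](C)[O:2][C@H:3](C)[C@H:1](C)[C:6](=[O:8])C(F)F`, a ketone whose carbonyl carbon C6 stands between the difluoromethyl group and C1. C6-O8 rises to a double bond. C1-C6 drops to a single bond, and O2-C3 drops to a single bond. O2 now links C3 to B9. C1 and C3 are stereocentres in the product, each drawn with a defined configuration.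

Each reaction energy is taken between the separate, relaxed molecules of the two sides; one set of geometries, optimised at B3LYP-D3(BJ)/def2-SVP, serves both levels; electronic energies in the gas phase are used throughout. At B3LYP/def2-SVP this step's reaction energy is -19.9 kcal/mol; at B3LYP-D3(BJ)/def2-SVP it is -27.3 kcal/mol; that is a shift of -7.4 kcal/mol. Among the 54 steps counted for this class, the shift has a median of -5.6 kcal/mol, eight of ten from -7.0 kcal/mol to -2.9 kcal/mol; this step is among those counted and lies under that span. For a further step of this class, the reaction energy at B3LYP-D3(BJ)/def2-SVP is estimated as the one at B3LYP/def2-SVP less 5.6 kcal/mol, give or take 2.7 kcal/mol, as far as that span reaches from the median; what the margin covers is the shift's spread among the counted steps, not the error of either level. For this step the rule yields -19.9 kcal/mol less 5.6 kcal/mol, that is -25.5 kcal/mol, where B3LYP-D3(BJ)/def2-SVP gives -27.3 kcal/mol; 1.8 kcal/mol apart, inside the margin; a step beyond the span's end nearer the median can still lie inside the margin, which is the span's longer side.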